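Question: which bonds change in the step `C[N:9]1C[C:5](O)=[N:7][C:1]1=O>>C[N:9]1C[C@@:5]1(O)[N:7]=[C:1]=O`, and how does its barrier stand between two kinds of calculation, among the steps of its class and for a next step of that class?

As drawn, a methyl group and a ring methylene carbon sit on N9, a hydroxyl group sits on C5, and a carbonyl oxygen sits on C1. This step is classed by the bonds that change in it: a carbon-nitrogen bond forms, a carbon-nitrogen bond breaks, a carbon-nitrogen single bond becomes a double bond and a carbon-nitrogen double bond becomes a single bond; the other members are steps that start from one molecule, taken from a public data set and computed anew, that share this pattern. The sorting looks at the changing bonds and at which of them share an atom, at nothing beyond in the molecule; the members hold up to 10 non-hydrogen atoms.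

The reactant is a five-membered ring of N9, the methylene carbon, C5, N7 and C1. C1 stands between N9 and N7, and C5 is linked to N9 through the methylene carbon. The bond N9-C5 forms, and the bond N9-C1 breaks. C5-N7 drops to a single bond, and C1-N7 rises to a double bond. At the saddle point the reacting atoms N9, C5, N7 and C1 form a ring of four atoms. The product holds a new three-membered ring of N9, the methylene carbon and C5. C5 now bears the hydroxyl group and N7 and is a stereocentre, and C1 bears only N7 and its oxygen, as the central carbon of an isocyanate group.

Both barriers are electronic energies in the gas phase, counted from the minimum at the reactant end of the path, on geometries from B3LYP-D3(BJ)/def2-SVP. 67.6 kcal/mol at B3LYP/def2-SVP, 67.3 kcal/mol at B3LYP-D3(BJ)/def2-SVP: this step's barrier moves by -0.3 kcal/mol between the two. Of its class 116 steps are computed alike: for them that move has a median of -0.7 kcal/mol, and eight of ten lie between -2.3 kcal/mol and 0.0 kcal/mol: this step lies inside that span. The class moves by -0.7 kcal/mol in the median, by less than its allowance; on a single step the median may help or not; the barrier at B3LYP-D3(BJ)/def2-SVP of a next step computed alike is estimated by its barrier at B3LYP/def2-SVP with the class's median added, give or take 1.6 kcal/mol: of the steps counted, eight of ten or more bear that out. Left as it stands, this step's 67.6 kcal/mol at B3LYP/def2-SVP lies 0.3 kcal/mol from its barrier at B3LYP-D3(BJ)/def2-SVP; the sum with the median, 66.9 kcal/mol, is 0.4 kcal/mol off, within the allowance; for this one step adding the median widens the miss. The 116 steps counted include this step.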